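From `CSC(=S)O[CH2:6][CH2:9][O:3][C:7](C)=[O:4]>>CSC(=S)O[CH:6]=[CH2:9].C[C:7](=[O:3])[OH:4]`, the bonds to make and break: H6-O4 forms, H6-C6 breaks, C9-O3 breaks. As drawn, from left to right, this step is an ester pyrolysis (syn elimination of an acid from a carboxylic or carbonic ester).

The reactant is one molecule, `CSC(=S)O[CH2:6][CH2:9][O:3][C:7](C)=[O:4]`: a two-carbon chain, C6 and C9, with an oxygen substituent on each carbon. C6 bears the dithiocarbonate group: its oxygen is bonded to a thiocarbonyl carbon, and that carbon also carries a sulfur with a methyl group on it. Beside this oxygen, C6 has C9, H6 and one further hydrogen. C9 bears two hydrogens and O3. O3 is the ester oxygen of an acetate: it links C9 to C7, and C7 is double-bonded to O4 and carries a methyl group. Worth keeping straight which oxygen is which: O3 is the one bonded to the chain, O4 is the carbonyl oxygen, and O4 is the atom that takes H6. H6 sits on C6, the carbon next to the one bearing the acetate. The dithiocarbonate group and both methyl groups carry no labels, and none of their bonds is on the list of changes.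

At the saddle point the reacting atoms form a ring of six: H6, O4, C7, O3, C9 and C6.

The products are two molecules. C6-C9 rises to a double bond, giving `[CH2:9]=[CH:6]OC(=S)SC`, where C6 bears the dithiocarbonate oxygen and one hydrogen, and C9 is a methylene end. The acetate unit ends as acetic acid, `C[C:7](=[O:3])[OH:4]`: O3-C7 rises to a double bond, C7-O4 drops to a single bond, and O4 now bears the former H6.

Both barriers count from the reactant at its lowest located minimum, at B3LYP-D3(BJ)/def2-SVP, with geometries and harmonic frequencies of that level, as an ideal gas at 298.15 K and 1 atm; in this class one molecule passes through the saddle point. Added here are the changes in zero-point energy and thermal enthalpy and the entropy term, which is minus the temperature times the change in entropy. 50.0 kcal/mol in electronic energy, 44.7 kcal/mol in free energy: a correction of -5.3 kcal/mol. By itself the entropy term is -0.4 kcal/mol: on one molecule's way to the saddle point, translation and nearly all rotation stay as they were. Over 208 counted reactions of the class: a median of -4.8 kcal/mol, -5.8 kcal/mol to -3.8 kcal/mol for four in five; here it lies inside that range. Taking 4.8 kcal/mol off the electronic barrier of each of these reactions gave the one in free energy to within 1.0 kcal/mol in at least four cases in five: the margin to keep. What the median correction gives here, 45.2 kcal/mol, misses the computed 44.7 kcal/mol by 0.5 kcal/mol: inside the margin.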